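Which bonds have to be made and broken in `CC(C)/[CH:2]=[S+:9]/[O-:1].FC(F)(F)C(F)(F)[CH:3]=[CH2:8]>>CC(C)[C@H:2]1[S:9][O:1][CH2:8][C@H:3]1C(F)(F)C(F)(F)F`? C2-C3 and O1-C8 form, two new bonds between the partners. C2-S9 drops to a single bond. C3-C8 drops to a single bond. No bond breaks as drawn, and the atoms C2, S9, O1, C8 and C3 end up in a ring of five atoms, with the isopropyl group on C2 and the pentafluoroethyl group on C3. As drawn, from left to right, this step is a 1,3-dipolar cycloaddition of a sulfine (a thiocarbonyl oxide) to an alkene.

What stays open concerns the saddle point between these structures. How high is it? Does its height stay put when the kind of energy changes? And from which starting point is that height counted? A number needs a convention before it can answer any of this. Unless something else is named, an energy here is an electronic energy at ωB97M-V/def2-TZVP on geometries from B3LYP-D3(BJ)/def2-SVP in the gas phase, and a barrier is counted from the separated molecules. The transition state, an endo one in which the reacting atoms form a ring of five atoms, has a barrier of 18.9 kcal/mol in electronic energy above the separated molecules at ωB97M-V/def2-TZVP//B3LYP-D3(BJ)/def2-SVP in the gas phase.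

What happens when the bare electronic energy gives way to the other kinds? Zero-point energy is the vibrational energy that every molecule keeps even at absolute zero. Including it, the saddle point has a barrier of 20.5 kcal/mol in electronic energy with zero-point energy above the separated molecules at ωB97M-V/def2-TZVP//B3LYP-D3(BJ)/def2-SVP in the gas phase. Next comes enthalpy, with a barrier of 19.8 kcal/mol in enthalpy above the separated molecules at ωB97M-V/def2-TZVP//B3LYP-D3(BJ)/def2-SVP in the gas phase. Free energy brings a barrier of 34.7 kcal/mol in free energy (harmonic, 1 atm) above the separated molecules at ωB97M-V/def2-TZVP//B3LYP-D3(BJ)/def2-SVP in the gas phase. A change in the treatment of the low modes brings a barrier of 35.2 kcal/mol in free energy (low modes after Grimme, 1 atm) above the separated molecules at ωB97M-V/def2-TZVP//B3LYP-D3(BJ)/def2-SVP in the gas phase. The other standard state, with the harmonic treatment, brings a barrier of 32.8 kcal/mol in free energy (harmonic, 1 M) above the separated molecules at ωB97M-V/def2-TZVP//B3LYP-D3(BJ)/def2-SVP in the gas phase. With both changes in place, the saddle point has a barrier of 33.3 kcal/mol in free energy (low modes after Grimme, 1 M) above the separated molecules at ωB97M-V/def2-TZVP//B3LYP-D3(BJ)/def2-SVP in the gas phase.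

What is the height of the same saddle point when the count begins at another starting point? The transition state has a barrier of 23.4 kcal/mol in electronic energy above the complex of the two partners at ωB97M-V/def2-TZVP//B3LYP-D3(BJ)/def2-SVP in the gas phase. For free energy, the count from the complex brings a barrier of 27.6 kcal/mol in free energy (harmonic, 1 atm) above the complex of the two partners at ωB97M-V/def2-TZVP//B3LYP-D3(BJ)/def2-SVP in the gas phase.

How far apart do the two zeros lie? Counted from the complex of the two partners the barrier in electronic energy at B3LYP-D3(BJ)/def2-SVP in the gas phase is 8.7 kcal/mol higher than counted from the separated molecules. The depth of the complex is no sharp number here: in a double-zeta basis close partners borrow each other's basis functions, and that lowers both the complex and the transition state by a few kcal/mol against the separated molecules.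

Where does the step lead, once the new ring stands? The step shows a reaction energy of -24.7 kcal/mol in electronic energy between the minima at the two ends of the path at ωB97M-V/def2-TZVP//B3LYP-D3(BJ)/def2-SVP in the gas phase. Its path has a reaction energy of -31.6 kcal/mol in electronic energy between the minima at the two ends of the path at B3LYP-D3(BJ)/def2-SVP in the gas phase.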